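What has to happen to the bonds in `c1(nc(NC=O)cn1C)C(=O)N(c1nc(C(N)=O)n([c:6]1)CCN(C)C)C[CH:4]=[CH2:3]>>NC(=O)c1nc2N(C[CH:4][CH2:3][c:6]2n1CCN(C)C)C(=O)c1nc(cn1C)NC=O`, and how high is the barrier for it?

Begin with the bonds. C3-C6 forms, and no bond breaks as drawn. C3-C4 turns into a single bond. C3 is the terminal methylene carbon of the allyl group, and C4 is its middle carbon, joined to the methylene group on the amide nitrogen. C6 is the ring carbon that carries the unpaired electron in the reactant; in the product, that electron sits on C4. Read left to right, the step is a six-membered ring closure by an aryl radical onto an allyl group.

Now look at what sits beside the reacting atoms. C6 has two ring neighbours: the nitrogen bearing the dimethylaminoethyl chain, and the carbon bearing the amide nitrogen. That same amide nitrogen holds the allyl group, so C6 and C3 belong to one molecule and the closure needs no second partner.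

So, how close are C3 and C6 at the saddle, and what has happened to C3-C4 there? The optimised saddle point shows a C3-C6 distance of 2.43 Å in the transition state. The new bond stands at a C3-C6 distance of 1.49 Å at the product end. For C3-C4, the calculation yields C3-C4 at 1.32 Å in the path's first minimum, a C3-C4 distance of 1.34 Å at the saddle point and a C3-C4 distance of 1.49 Å at the path's product end.

What does the closure cost, and where does the step finish? Both geometries and energies rest on a neural network potential, OrbMol v2. Values are gas-phase electronic energy, measured from the reactant-side minimum. The closure has a barrier that comes to 2.2 kcal/mol. The calculation gives the step a reaction energy of -47.0 kcal/mol from start to end of the path. The path was traced from one starting conformer. The potential was built to copy ωB97M-V with def2-TZVPD.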